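`C1CC([C:1]2(C3CCC3)[N:2]=[N:7][CH2:3][S:9]2)C1`

Two cyclobutyl groups sit on C1, the ring carbon bonded to both N2 and S9, in the step `C1CC([C:1]2(C3CCC3)[N:2]=[N:7][CH2:3][S:9]2)C1>>C1CC([C-:1](C2CCC2)[S+:9]=[CH2:3])C1.[N:2]#[N:7]`. As drawn, from left to right, this step is a loss of dinitrogen from a 2,5-dihydro-1,3,4-thiadiazole to a reactive thiocarbonyl ylide, which goes on to a thiirane in the Barton-Kellogg olefination. The reactant `C1CC([C:1]2(C3CCC3)[N:2]=[N:7][CH2:3][S:9]2)C1` has a five-membered ring of C1, N2, N7, C3 and S9, with a double bond between N2 and N7. Each cyclobutyl group is joined to C1 through one of its four ring carbons and carries no further substituent. C3 is a methylene carbon with two hydrogen atoms, bonded to N7 and to S9. N2 and N7 carry no hydrogen atoms or other groups beyond their ring bonds. In the step, C3-N7 and N2-C1 break, and the two nitrogen atoms depart as `[N:2]#[N:7]`, in which N7-N2 rises to a triple bond. The remaining product `C1CC([C-:1](C2CCC2)[S+:9]=[CH2:3])C1` is an open chain with S9 between C3 and C1. C3-S9 rises to a double bond, and S9 bears a formal positive charge. C1 bears a formal negative charge. Every barrier is taken from the reactant at its lowest located minimum; the structures are the gas-phase ones throughout, and a solvent model is laid on them in single-point calculations; all barriers rest on electronic energies from B3LYP-D3(BJ)/def2-SVP. This step's barrier is 32.0 kcal/mol in a conductor-like polarizable continuum model of acetonitrile and 33.2 kcal/mol in the SMD (solvation model based on density) continuum model of acetonitrile; that makes a shift of +1.2 kcal/mol. In the class as counted, 33 steps, the shifts centre on a median of +0.9 kcal/mol, with eight of ten inside +0.4 kcal/mol to +1.2 kcal/mol; this step belongs to those counted and lies at the upper edge of that span. Where a further step of this class comes in, the class's rule gives that step's barrier in the SMD model of acetonitrile as the one in the conductor-like model of acetonitrile plus 0.9 kcal/mol, the margin being 0.5 kcal/mol (so far does the span reach from its median); the margin tells how well the one model's barrier can stand in for the other's, nothing on either model's accuracy; the margin of this class is larger than half of its median shift (0.5 kcal/mol against 0.9 kcal/mol): in eight of ten counted steps the barrier shifts the same way, by +0.4 kcal/mol at one end and +1.2 kcal/mol at the other. Carried out on this step, the rule gives 32.0 kcal/mol plus 0.9 kcal/mol, that is 32.9 kcal/mol; in the SMD model of acetonitrile the calculation finds 33.2 kcal/mol, and that leaves 0.3 kcal/mol, inside the margin; with nothing added the gap would be 1.2 kcal/mol.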